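How high is the barrier when an imine and an amide join into one molecule, and what margin should I keep when I estimate a further step of the same class?

Start with the drawing, `[H]/[N:9]=[CH:3]\C.C[C:4](N)=[O:1]>>C[C@@:4]1(N)[O:1][C@@H:3](C)[NH:9]1`: a methyl group and one hydrogen sit on C3, one hydrogen sits on N9, and a methyl group and an amino group sit on C4. A carbon-nitrogen bond forms, a carbon-oxygen bond forms, a carbon-nitrogen double bond becomes a single bond and a carbon-oxygen double bond becomes a single bond: this step and the other members of its class, steps that start from two molecules, taken from a public data set and computed anew, share this pattern of bonds. The sorting looks at the changing bonds and at which of them share an atom, at nothing beyond in the molecules; the members hold up to 9 non-hydrogen atoms.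

One molecule, `[H]/[N:9]=[CH:3]\C`, is ethanimine, in which C3 is doubly bonded to N9. The other, `C[C:4](N)=[O:1]`, is acetamide, in which C4 is doubly bonded to O1. Each molecule brings one double bond to the step, and the two new bonds cross between the molecules. C4-N9 forms and joins the imine nitrogen to the amide carbon. O1-C3 forms and joins the amide oxygen to the imine carbon. C3-N9 drops to a single bond, and C4-O1 drops to a single bond.

The product, `C[C@H:3]1[NH:9][C@:4](C)(N)[O:1]1`, has a new four-membered ring of C4, O1, C3 and N9. C3 now bears O1 and N9 beside its methyl group and hydrogen. C4 now bears O1 and N9 beside its methyl and amino groups. O1 now links two carbons, and N9 links two carbons and bears its hydrogen. C3 and C4 are both stereocentres in the product, each with the configuration given in the drawing.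

In this class two molecules meet at the saddle point; its barriers here are measured from the separated molecules, at B3LYP-D3(BJ)/def2-SVP, on that level's own geometries and harmonic frequencies, each gas ideal at 1 atm, 298.15 K. A Gibbs free energy of activation adds to the electronic barrier the changes in zero-point energy, thermal enthalpy and, times minus the temperature, entropy. This step's barrier: 46.4 kcal/mol in electronic energy, 61.3 kcal/mol in free energy; the correction is +14.9 kcal/mol. The entropy term alone comes to +14.5 kcal/mol: at the saddle point two molecules move as one unit, and free motion has turned into vibration. In the 46 steps counted for this class the median correction is +14.1 kcal/mol, four in five from +12.8 kcal/mol to +15.1 kcal/mol; this step's correction lies inside that range. An estimate for a further step of the class: its electronic barrier and 14.1 kcal/mol on top, give or take 1.3 kcal/mol; at least four counted steps in five bear that out. Here: 60.5 kcal/mol by the sum, 61.3 kcal/mol by the calculation: 0.8 kcal/mol apart, inside the margin.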